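The step as drawn is `OC/[CH:2]=[CH:5]/[CH:4]=[CH:1]/CCCC[CH:8]=[CH2:7]>>OC[C@H:2]1[CH2:7][C@H:8]2CCCC[C@H:1]2[CH:4]=[CH:5]1`. On the left, C2 bears a hydroxymethyl group and C1 bears a chain of four methylene groups. That chain ends at C8, and C7, bonded to C8, is a methylene end. C4 and C5, between the reacting termini, carry hydrogen alone. The step drawn here, read from left to right, is an intramolecular Diels-Alder reaction. Two bonds form, C1-C8 and C2-C7. C1-C4, C5-C2 and C8-C7 drop to single bonds, and C4-C5 rises to a double bond. The product holds two fused six-membered rings, with the hydroxymethyl group on the ring that keeps the double bond. At the saddle point the ring fusion is cis.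

Before anyone quotes a barrier for this saddle point, what has to be known? Which kind of energy is meant, and from which starting point is it counted? A convention comes before any figure: unless something else is named, an energy here is an electronic energy at ωB97M-V/def2-TZVP on geometries from B3LYP-D3(BJ)/def2-SVP in the gas phase and a barrier is counted from the reactant at its lowest located minimum. How high is the saddle point on that count? The calculation gives the step a barrier that comes to 25.1 kcal/mol in electronic energy above the reactant at its lowest located minimum at ωB97M-V/def2-TZVP//B3LYP-D3(BJ)/def2-SVP in the gas phase.

Is that bare electronic figure the whole story? It leaves the vibrations of the molecule out of the count. With zero-point energy included, the step has a barrier that comes to 26.5 kcal/mol in electronic energy with zero-point energy above the reactant at its lowest located minimum at ωB97M-V/def2-TZVP//B3LYP-D3(BJ)/def2-SVP in the gas phase. What about heat? The enthalpy of activation is the difference in enthalpy between the saddle point and the starting minimum, the heat taken up at constant pressure in reaching the saddle point. For this saddle point the step shows a barrier that comes to 24.9 kcal/mol in enthalpy above the reactant at its lowest located minimum at ωB97M-V/def2-TZVP//B3LYP-D3(BJ)/def2-SVP in the gas phase.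

Free energy is the next kind to ask about. Its harmonic form yields a barrier that comes to 30.4 kcal/mol in free energy (harmonic, 1 atm) above the reactant at its lowest located minimum at ωB97M-V/def2-TZVP//B3LYP-D3(BJ)/def2-SVP in the gas phase. Does the treatment of low modes change that count? Taken after Grimme, those modes give a barrier that comes to 29.1 kcal/mol in free energy (low modes after Grimme, 1 atm) above the reactant at its lowest located minimum at ωB97M-V/def2-TZVP//B3LYP-D3(BJ)/def2-SVP in the gas phase. And the standard state? At the other standard state the harmonic form comes out as a barrier that comes to 30.4 kcal/mol in free energy (harmonic, 1 M) above the reactant at its lowest located minimum at ωB97M-V/def2-TZVP//B3LYP-D3(BJ)/def2-SVP in the gas phase. The Grimme form at that standard state stands at a barrier that comes to 29.1 kcal/mol in free energy (low modes after Grimme, 1 M) above the reactant at its lowest located minimum at ωB97M-V/def2-TZVP//B3LYP-D3(BJ)/def2-SVP in the gas phase.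

Every figure so far counts from the reactant at its lowest located minimum. What of the path itself, which opens at a minimum of its own? Counted from the reactant end of the path, the step has a barrier that comes to 19.4 kcal/mol in electronic energy above the minimum at the reactant end of the path at ωB97M-V/def2-TZVP//B3LYP-D3(BJ)/def2-SVP in the gas phase.

Where does the step lead? The step has a -43.1 kcal/mol reaction energy in electronic energy between the minima at the two ends of the path at ωB97M-V/def2-TZVP//B3LYP-D3(BJ)/def2-SVP in the gas phase. The step also has a -40.2 kcal/mol reaction energy in electronic energy between the minima at the two ends of the path at B3LYP-D3(BJ)/def2-SVP in the gas phase.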